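`CC[N+:2](=[CH2:9])[O-:1].N#C[C:3](C#N)=[CH2:4]`

What stays the same in both reactions? Look at the partner first: it is `[CH2:4]=[C:3](C#N)C#N` each time, with a methylene end at C4 and two cyano groups on C3. The other molecule keeps its core as well: a methylene carbon C9 double-bonded to a positively charged N2, and N2 also carries the negatively charged O1. The reacting atoms and their labels are identical throughout, as you can read from `CC[N+:2](=[CH2:9])[O-:1].N#C[C:3](C#N)=[CH2:4]>>CC[N:2]1[CH2:9][CH2:4][C:3](C#N)(C#N)[O:1]1`. Two bonds form, C9-C4 and O1-C3. C9-N2 drops to a single bond, C4-C3 drops to a single bond, and you end with a five-membered ring of N2, C9, C4, C3 and O1.

Now, what is changed? Only the group on N2. The ethyl member starts from `[CH2:9]=[N+:2]([O-:1])CC`, and the (methoxycarbonyl)methyl member from `[CH2:9]=[N+:2]([O-:1])CC(=O)OC`. Where does that group sit? N2 neither gains nor loses a bond in the drawn reaction, but it is directly joined to C9 and to O1, and each of those two atoms gains a bond. In both members a methylene carbon is attached to N2. Beyond it, you find a methyl group in one member and the ester group in the other.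

That leaves you with some open questions. What happens to the barrier? Which new bond has come further at the transition state? And where does the step end?

Take the energies in order. Unless something else is named, an energy here is an electronic energy at ωB97M-V/def2-TZVP on geometries from B3LYP-D3(BJ)/def2-SVP in the gas phase, and a barrier is counted from the separated molecules. In the calculation, going from the ethyl member to the (methoxycarbonyl)methyl member lowers the barrier in electronic energy above the separated molecules at ωB97M-V/def2-TZVP//B3LYP-D3(BJ)/def2-SVP in the gas phase by 2.3 kcal/mol, from 4.2 kcal/mol to 1.9 kcal/mol.

Next, go to the two transition states. Bond orders are Wiberg bond orders in the IAO basis and charges are IAO charges, at B3LYP-D3(BJ)/def2-SVP. The group is attached next to C9, so take C9-C4 and then O1-C3, one member at a time. At the transition state of the ethyl member, C9-C4 is further along than O1-C3, and C9-C4 is further along than O1-C3 at the transition state of the (methoxycarbonyl)methyl member.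

Where on the path do these structures stand? The transition state is early in both members.

What about the progress of each bond and the charges on the four ring-forming carbons and oxygens, member against member? The two members are about the same in the share of its change in bond order that C9-C4 has made, the share of its change in bond order that O1-C3 has made, the charge on C9, the charge on O1, the charge on C4 and the charge on C3, all at the transition state.

And where does the step end? Here, the reaction energy in electronic energy between the separate, relaxed molecules of the two sides at ωB97M-V/def2-TZVP//B3LYP-D3(BJ)/def2-SVP in the gas phase for the (methoxycarbonyl)methyl member, -31.8 kcal/mol, is lower than that for the ethyl member, -29.4 kcal/mol.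

One last question: how do the two barriers compare on the energies from the geometry calculation itself? In the calculation, the barrier in electronic energy above the separated molecules at B3LYP-D3(BJ)/def2-SVP in the gas phase for the ethyl member, -3.0 kcal/mol, is higher than that for the (methoxycarbonyl)methyl member, -6.7 kcal/mol.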